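Start with what the forecaster could see, and what it could not. It saw the drawn reactant `C=C/C=C/COC/C=C/COC`, the drawn product `COC[C@H]1CC=C[C@@H]2COC[C@H]12`, and the list of bonds that change. It saw no energy, no length and no bond order. You are in the same position for the next minute, so read along in the labelled reaction: `COC/[CH:5]=[CH:7]/COC/[CH:8]=[CH:4]/[CH:1]=[CH2:6]>>COC[C@H:5]1[CH2:6][CH:1]=[CH:4][C@@H:8]2COC[C@@H:7]21`.

What do the structures tell you? A four-carbon chain of alternating double and single bonds runs from the terminal methylene C6 through C1 and C4 to C8. A separate double bond joins C5 and C7. A methylene, an oxygen and another methylene link C8 to C7. Two new bonds are drawn in the product, C6-C5 forms and C8-C7 forms. C1-C4 rises to a double bond, while C6-C1, C4-C8 and C5-C7 each drop to a single bond. The product is a cyclohexene fused to a five-membered ring that holds the oxygen, and the shape is cis.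

Now the reasoning toward the barrier. The forecaster reasoned that neither reacting unit carries a group that would polarise it. It expected the cost to come from the loss of conjugation and from folding the tether. The forecaster thought that the tether would keep the two units near each other, and it reasoned that this should make the climb cheaper than between two separate molecules of the same kind. Its guessed barrier was pitched on that balance.

And the lengths? The forecaster argued that C8-C7 lies inside the closing five-membered ring, so the tether should pull those two carbons together. It expected C8-C7 to be the tighter contact and C6-C5 to be the wider one. The forecaster judged that both contacts would still be stretched and that the chain would have given up only part of its planarity, so it guessed a central transition state.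

Turn now to the optimised saddle point, which has a single imaginary frequency of 454i cm-1. How long is the contact at the methylene end? The geometry shows C6-C5 measuring 2.25 Å at the transition state. The forecast of 2.35 Å for C6-C5 was 0.10 Å too long, which counts as a hit. The contact next to the tether comes next, with C8-C7 measuring 2.27 Å. On that second distance, the forecast of 2.15 Å for C8-C7 was 0.12 Å too short, which counts as a hit.

How high is the climb? One convention before the number: what follows is electronic energy at ωB97M-V/def2-TZVP on geometries from B3LYP-D3(BJ)/def2-SVP in the gas phase wherever nothing else is named, with each barrier counted from the minimum at the reactant end of the path. The calculation gives a 23.3 kcal/mol barrier in electronic energy above the minimum at the reactant end of the path at ωB97M-V/def2-TZVP//B3LYP-D3(BJ)/def2-SVP in the gas phase. For this energy, the blind forecast of 27.0 kcal/mol for the barrier in electronic energy above the minimum at the reactant end of the path at ωB97M-V/def2-TZVP//B3LYP-D3(BJ)/def2-SVP in the gas phase was 3.7 kcal/mol too high.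

How far have the bonds come at that point? A word on the measure: the charges are IAO charges and the bond orders are of Wiberg's kind, in the IAO basis, at B3LYP-D3(BJ)/def2-SVP. The two contacts show a C6-C5 bond order of 0.36 at the transition state and a C8-C7 bond order of 0.32. By the same count, the two forming bonds have made 34% of their change in bond order on average. As to where the saddle point lies along the path, the blind forecast that the transition state would be central does not hold: this is an early transition state.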